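The reactant `C=[CH:8][CH:1](C)/[C:7](N)=[N:3]/N` carries four groups on the saturated carbon C1: a hydrogen, a methyl group, the vinyl group attached through C8, and the carbon C7. C7 in turn bears an amino group and a double bond to N3, and N3 holds a further amino group. In the product `C=[CH:8][N:3](N)/[C:7](N)=[CH:1]\C` the vinyl group sits on N3, still attached through C8. One bond, C8-N3, forms, and one bond, C1-C8, breaks. Within the three-atom chain, C1-C7 rises to a double bond and C7-N3 drops to a single bond. C8 stays the point of attachment at both ends, so the vinyl group wanders across the chain made of C1, C7 and N3, and the reacting atoms form a ring of four atoms at the transition state.

From the structures alone, the forecaster reasoned that a shift of this type should be costly, since the trigonal migrating carbon could not invert and the vinyl double bond could not help (this last premise is probably mistaken, as the pi bond of a migrating vinyl group can take part in forming the new bond). It reasoned that the nitrogen substituents would let the three-atom chain carry negative charge and that the vinyl group could bear some positive charge, so the cost should be softened (these premises are probably mistaken too, as amino groups are pi donors and a vinyl group makes a poor cation). The forecaster thought that the old carbon-carbon bond, weakened by its neighbours, would stretch before the distant nitrogen could be reached. The bond changes were therefore expected to come one after the other, with C1-C8 changing before C8-N3. The transition state was expected to be central, and the path was expected to run in two stages, a loosening and then a closure.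

Two conventions are needed for following the path. For the energies, energies are given in electronic energy at B3LYP-D3(BJ)/def2-SVP in the gas phase, unless something else is named, and a barrier is counted from the minimum at the reactant end of the path. For the bonds, charges are IAO charges and bond orders are Wiberg bond orders in the IAO basis.

The place to look near the start of the stretch is the gap between C8 and N3, set beside the bond that still holds the vinyl group on C1: at 2% of the stretch of the path in which the bonds change the electronic energy at B3LYP-D3(BJ)/def2-SVP in the gas phase is 33.6 kcal/mol above the minimum at the reactant end of the path, with C8-N3 at 2.16 Å (bond order 0.11), C1-C8 at 1.55 Å (0.98).

What is the height of the top, and where does it stand? The calculation finds a barrier in electronic energy above the minimum at the reactant end of the path at B3LYP-D3(BJ)/def2-SVP in the gas phase that comes to 62.4 kcal/mol. On the same geometry, the second level gives a barrier in electronic energy above the minimum at the reactant end of the path at ωB97M-V/def2-TZVP//B3LYP-D3(BJ)/def2-SVP in the gas phase that comes to 64.6 kcal/mol. As to the height, the blind forecast of 48.0 kcal/mol for the barrier in electronic energy above the minimum at the reactant end of the path at B3LYP-D3(BJ)/def2-SVP in the gas phase lies 14.4 kcal/mol under the calculated value. On the place of the top, the transition state lies at 41% of the stretch of the path in which the bonds change. The blind forecast that the transition state would be central holds: judged by how far the bond changes have come, the transition state is central.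

Which of the two sigma bonds has come further at that top? In the computed bond orders, at the transition state, C8-N3 is further along than C1-C8. Over the whole stretch, C8-N3 is half changed at 30% of the stretch of the path in which the bonds change, whereas C1-C8 is half changed at 45% of that stretch. Concerning the sequence, the blind forecast that C1-C8 would change before C8-N3 along the path does not hold: along the path C1-C8 lags behind C8-N3.

Beyond the top, the same two contacts are the ones to watch, now with the vinyl group seen from the side of N3: at 75% of the stretch of the path in which the bonds change the electronic energy at B3LYP-D3(BJ)/def2-SVP in the gas phase is 34.9 kcal/mol above the minimum at the reactant end of the path, with C8-N3 at 1.42 Å (bond order 1.01), C1-C8 at 2.61 Å (0.05).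

There remains the form of the path as a whole: the blind forecast that the path would run in two stages does not hold: the path runs in one stage.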